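`CC(C)/[CH:8]=[S+:5]/[O-:1].c1coc([CH:6]=[CH2:9])c1>>CC(C)[C@@H:8]1[S:5][O:1][C@H:6](c2ccco2)[CH2:9]1`

`CC(C)/[CH:8]=[S+:5]/[O-:1].Clc1cccc([CH:6]=[CH2:9])c1>>CC(C)[C@H:8]1[S:5][O:1][C@@H:6](c2cccc(Cl)c2)[CH2:9]1`

One class holds both reactions shown: taken from left to right as drawn, either one is a 1,3-dipolar cycloaddition of a sulfine (a thiocarbonyl oxide) to an alkene.

A single group separates the two structures: the 2-furyl member carries a 2-furyl group on C6 where the 3-chlorophenyl member carries a 3-chlorophenyl group. On the left-hand side of each reaction stand two molecules. One is the same sulfine in both members, with C8 bearing an isopropyl group and a double bond to S5, and with O1 on S5; the drawing places a formal positive charge on S5 and a formal negative charge on O1. The other is an alkene whose double bond joins C6, the carbon bearing the varied group, to the terminal methylene carbon C9. On the right-hand side of each reaction stands one molecule, a five-membered ring running C8, S5, O1, C6, C9 and back to C8. Two bonds are new there: C8-C9 and O1-C6. C8-S5 drops to a single bond, C9-C6 drops to a single bond, and the formal charges are gone. The varied group sits directly on C6 on both sides, an atom whose bonds change: an alkene carbon on the left, a ring carbon bonded to O1 and C9 on the right. In the 2-furyl member the carbon bonded to C6 stands next to the oxygen of the furan ring. In the 3-chlorophenyl member the chlorine stands on the benzene ring, on the carbon next but one to the carbon bonded to C6.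

One definition serves both members: right-hand side less left-hand side, taken between the separate, relaxed molecules of the two sides; lower means further towards the negative; at 1.0 kcal/mol or less apart, two reaction energies are too close to call; structures are not part of the comparison: reactants and products are the gas-phase ones in both media; the four reaction energies are electronic energies, computed at B3LYP-D3(BJ)/def2-SVP.

The 2-furyl member has a reaction energy of -39.5 kcal/mol in the gas phase, the 3-chlorophenyl member one of -43.6 kcal/mol, so that the 3-chlorophenyl member lies 4.1 kcal/mol lower.

Taken in a conductor-like polarizable continuum model of toluene, the reaction energy is -37.6 kcal/mol in the 2-furyl member's case and -41.5 kcal/mol in the 3-chlorophenyl member's, so that the 3-chlorophenyl member lies 3.9 kcal/mol lower.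

The difference, the 3-chlorophenyl member's reaction energy less the 2-furyl member's, is itself a reaction energy: that of a formal exchange, the 3-chlorophenyl member's reaction run forwards and the 2-furyl member's run backwards.

The 2-furyl member's reaction energy shifts by +1.9 kcal/mol between the gas phase and the conductor-like model of toluene; the 3-chlorophenyl member's shifts by +2.1 kcal/mol; the difference was -4.1 kcal/mol and becomes -3.9 kcal/mol: a change of 0.2 kcal/mol.

For this class the count runs over 480 pairs, which draw on 376 reactions: the median sizes are 1.8 kcal/mol for the shift of a reaction energy and 0.3 kcal/mol for the change of a difference; in eight pairs out of ten the change stays at 0.5 kcal/mol or less; ranking is possible in the gas phase for 374 pairs: in the conductor-like model of toluene the ranking comes out the same in 364, opposite in none, too close to call in 10; that count includes this pair.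

If the pair is a new one of this class, the difference in the gas phase is kept as the estimate in the conductor-like model of toluene, with 0.5 kcal/mol either way covering eight cases out of ten; in 364 of the 374 ranked pairs the lower member stays the same; the 0.3 kcal/mol of a difference compares with 1.8 kcal/mol for a reaction energy on its own: at least double; what is measured is the change of medium, not the error of the continuum model.

This pair's own difference changes by 0.2 kcal/mol between the two settings, within the rule's 0.5 kcal/mol; the 3-chlorophenyl member stays the lower member, in the gas phase and in the conductor-like model of toluene.

How often such an estimate holds was counted on some computed cases of the class; for further cases it may hold less often.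

A basis as small as def2-SVP describes oxidised sulfur poorly. With the geometries unchanged, a better level, ωB97M-V/def2-TZVP, gives gas-phase reaction energies of -32.8 kcal/mol for the 2-furyl member and -35.9 kcal/mol for the 3-chlorophenyl member.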